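Which atoms make up the ring in which the bonds change? The drawn reaction names them: `C/[N:4]=[N+:8](\C)[N-:7]C(=O)CC#N.N#CC[C:9]#[CH:6]>>C[N:4]1[N:8](C)[N:7](C(=O)CC#N)[C:9](CC#N)=[CH:6]1`. At the saddle point the reacting atoms N4, N8, N7, C9 and C6 form a ring of five atoms. The step drawn here, read from left to right, is a 1,3-dipolar cycloaddition of an azimine to an alkyne.

What do the structures alone settle? The chain N4, N8, N7 carries a methyl group on N4 and another on N8, a formal plus charge on N8 and a formal minus charge on N7, and N7 also bears the acyl group with the cyano end. The alkyne has a hydrogen on C6 and the cyanomethyl group on C9. Two bonds form, N4-C6 and N7-C9. N4-N8 drops to a single bond, and C6-C9 is drawn triple on the left and double on the right.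

What stays open? How high is the barrier, and how far does that number differ from level to level? The saddle point and the minima on both sides were optimised at B3LYP-D3(BJ)/def2-SVP, and every other level is a single point on those geometries. Unless something else is named, an energy here is an electronic energy at B3LYP-D3(BJ)/def2-SVP in the gas phase, and a barrier is counted from the separated molecules. For the geometry's own level, the calculation gives a barrier of 2.0 kcal/mol in electronic energy above the separated molecules at B3LYP-D3(BJ)/def2-SVP in the gas phase. Beside it stands a reaction energy in electronic energy between the separate, relaxed molecules of the two sides at B3LYP-D3(BJ)/def2-SVP in the gas phase that comes to -66.0 kcal/mol.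

Can a barrier be quoted with its level left unnamed? Keep the basis set of the geometry's level and ask what ωB97X-D/def2-SVP gives. On those geometries the calculation brings a barrier of 5.2 kcal/mol in electronic energy above the separated molecules at ωB97X-D/def2-SVP//B3LYP-D3(BJ)/def2-SVP in the gas phase. With it comes a reaction energy in electronic energy between the separate, relaxed molecules of the two sides at ωB97X-D/def2-SVP//B3LYP-D3(BJ)/def2-SVP in the gas phase that comes to -72.4 kcal/mol. Set against B3LYP-D3(BJ)/def2-SVP, ωB97X-D/def2-SVP//B3LYP-D3(BJ)/def2-SVP raises the barrier, counted from the separated molecules, by 3.2 kcal/mol, both in electronic energy in the gas phase.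

What does a different functional and basis set give, at M06-2X/6-31G(d)? Here the calculation arrives at a barrier of 4.5 kcal/mol in electronic energy above the separated molecules at M06-2X/6-31G(d)//B3LYP-D3(BJ)/def2-SVP in the gas phase. Next to that stands a reaction energy in electronic energy between the separate, relaxed molecules of the two sides at M06-2X/6-31G(d)//B3LYP-D3(BJ)/def2-SVP in the gas phase that comes to -68.8 kcal/mol. Set against B3LYP-D3(BJ)/def2-SVP, M06-2X/6-31G(d)//B3LYP-D3(BJ)/def2-SVP raises the barrier, counted from the separated molecules, by 2.5 kcal/mol, both in electronic energy in the gas phase.

And with that functional kept and the basis set changed, at M06-2X/def2-TZVP? On the same geometries the calculation yields a barrier of 9.2 kcal/mol in electronic energy above the separated molecules at M06-2X/def2-TZVP//B3LYP-D3(BJ)/def2-SVP in the gas phase. It comes with a reaction energy in electronic energy between the separate, relaxed molecules of the two sides at M06-2X/def2-TZVP//B3LYP-D3(BJ)/def2-SVP in the gas phase that comes to -61.8 kcal/mol. Set against B3LYP-D3(BJ)/def2-SVP, M06-2X/def2-TZVP//B3LYP-D3(BJ)/def2-SVP raises the barrier, counted from the separated molecules, by 7.2 kcal/mol, both in electronic energy in the gas phase.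

One question remains: what does PBE0-D3(BJ)/def2-TZVP give, with that same basis set under another functional? The answer is a barrier of 5.4 kcal/mol in electronic energy above the separated molecules at PBE0-D3(BJ)/def2-TZVP//B3LYP-D3(BJ)/def2-SVP in the gas phase. Alongside it stands a reaction energy in electronic energy between the separate, relaxed molecules of the two sides at PBE0-D3(BJ)/def2-TZVP//B3LYP-D3(BJ)/def2-SVP in the gas phase that comes to -66.3 kcal/mol. Set against B3LYP-D3(BJ)/def2-SVP, PBE0-D3(BJ)/def2-TZVP//B3LYP-D3(BJ)/def2-SVP raises the barrier, counted from the separated molecules, by 3.4 kcal/mol, both in electronic energy in the gas phase.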